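A: The forecaster's first thought on seeing `O=[S@:8]1[O:9][CH2:1][CH:4]=[CH:5][C@H:7]1c1ccccc1Cl>>O=[S:8]=[O:9].Clc1ccccc1/[CH:7]=[CH:5]/[CH:4]=[CH2:1]` was of a six-membered ring with two bonds to lose.

B: Which two, and what hangs on the ring?

A: C7-S8 and C1-O9 break. C7 carries the ortho-chlorophenyl group and is bonded to S8. C1 is the methylene end of the ring and is bonded to O9. S8 also carries an oxygen outside the ring, and it leaves with O9 as `O=S=O`. The four carbons remain as the diene `C=C/C=C/c1ccccc1Cl`.

B: Give the step its name.

A: As drawn, from left to right, this step is a retro-hetero-Diels-Alder loss of sulfur dioxide from a sultine to a diene.

B: What has to happen among the carbons?

A: C5-C4 drops to a single bond. C7-C5 and C4-C1 each rise to a double bond. O9-S8 gains double-bond character.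

B: What did the forecaster make of the two breaking bonds?

A: It reasoned that they would be unequally advanced. The forecaster thought the carbon-sulfur bond at C7 benzylic and much weaker than the carbon-oxygen bond at C1. It expected C7-S8 to be stretched considerably further, with the sulfur almost detached; the oxygen was expected to hold on modestly.

B: And the height of the climb?

A: The forecaster judged the ring fragile under mild heating. It expected aryl conjugation in the product diene to lower the barrier further.

B: What look did it give the transition state?

A: The forecaster assumed a roughly thermoneutral step in enthalpy. It concluded that the transition state should sit near the middle of the path. The diene should be partly formed there, and both bonds should be substantially but incompletely broken.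

B: Now the calculation. What kind of path does it find?

A: In the calculation the path runs in one stage. The transition state is endo, its reacting atoms form a ring of six atoms, and it has a single imaginary frequency of 418i cm-1.

B: How does that mode divide the motion between the two breaking bonds?

A: C7-S8 makes up 14% of the stretching of the two breaking bonds in the imaginary mode, and C1-O9 makes up 86% of the stretching of the two breaking bonds in the imaginary mode.

B: Now the lengths. Start at C7.

A: The optimised structures have a C7-S8 distance of 1.90 Å at the reactant end of the path and a C7-S8 distance of 2.37 Å at the transition state. The forecast of 2.55 Å for C7-S8 came out 0.18 Å too long.

B: And the bond at the methylene end?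

A: There the path runs from a C1-O9 distance of 1.43 Å at the reactant end of the path to a C1-O9 distance of 1.89 Å at the transition state. The forecast of 2.05 Å for C1-O9 came out 0.16 Å too long.

B: What do the bond orders add to those distances?

A: By bond order is meant the Wiberg bond order in the IAO basis, by charge the IAO charge, at B3LYP-D3(BJ)/def2-SVP. For the two breaking bonds, the bond order of C7-S8 at the transition state, 0.34, is smaller than that of C1-O9, 0.46. Around the carbon chain the saddle point has a bond order of 1.34 for C7-C5 at the transition state, a bond order of 1.37 for C4-C1 and a bond order of 1.48 for C5-C4. The departing sulfur unit shows a bond order of 1.09 for O9-S8.

B: How far has each breaking bond come?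

A: C7-S8 has covered 59% of the way to its product bond order, and C1-O9 has covered 53% of the way to its product bond order. The two breaking bonds have made 56% of their change in bond order on average. The step has a synchronicity of 0.94 at the transition state.

B: What do the charges on the atoms of the sulfur unit do?

A: The path has O9 with a charge of -0.56 e at the reactant end of the path and O9 with a charge of -0.66 e at the transition state. Beside it stand S8 with a charge of 1.23 e at the reactant end of the path and S8 with a charge of 1.23 e at the transition state.

B: And at the benzylic carbon?

A: There the calculation places C7 with a charge of -0.25 e at the reactant end of the path and C7 with a charge of -0.19 e at the transition state.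

B: Where on the path does the saddle point stand?

A: The blind forecast that the transition state would be central holds: the transition state is central.

B: That leaves the energies.

A: The level is ωB97X-D/def2-TZVP//B3LYP-D3(BJ)/def2-SVP in the gas phase and the energies are given in enthalpy, unless something else is named; a barrier is counted from the reactant at its lowest located minimum. Computed between the two sides is a 1.2 kcal/mol reaction energy in enthalpy between the separate, relaxed molecules of the two sides at ωB97X-D/def2-TZVP//B3LYP-D3(BJ)/def2-SVP in the gas phase.

B: And the climb to the transition state?

A: The calculation assigns the step a barrier of 20.5 kcal/mol in enthalpy above the reactant at its lowest located minimum at ωB97X-D/def2-TZVP//B3LYP-D3(BJ)/def2-SVP in the gas phase. The blind forecast of 25.0 kcal/mol for the barrier in enthalpy above the reactant at its lowest located minimum at ωB97X-D/def2-TZVP//B3LYP-D3(BJ)/def2-SVP in the gas phase came out 4.5 kcal/mol too high.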